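In the step `CC(C)(C)OC(=O)[CH:4]=[N+:2]=[N-:7].FC(F)(F)C[C:1]#[CH:9]>>CC(C)(C)OC(=O)[C@H:4]1[N:2]=[N:7][C:1](CC(F)(F)F)=[CH:9]1`, which bonds between the labelled atoms are made, which change as drawn, and what stands on each reacting atom?

The step drawn here, read from left to right, is a 1,3-dipolar cycloaddition of a diazo compound to an alkyne.

C4-C9 and N7-C1 have to be made, and no bond is drawn as broken. C4-C9 joins the diazo carbon to the terminal carbon of the alkyne, and N7-C1 joins the end nitrogen of the diazo unit to the internal carbon of the alkyne. The diazo compound, `CC(C)(C)OC(=O)[CH:4]=[N+:2]=[N-:7]`, is the tert-butyl ester of diazoacetic acid: C4 carries one hydrogen and the ester group and is doubly bonded to N2, which bears the formal positive charge, while N7 bears the formal negative charge. The alkyne, `[CH:9]#[C:1]CC(F)(F)F`, has its triple bond between C9 and C1: C9 carries a hydrogen, and C1 carries a methylene group whose other bond goes to the trifluoromethyl group. C4-N2 drops to a single bond. C9-C1, triple in the alkyne, is a double bond in the product. The product, `CC(C)(C)OC(=O)[C@@H:4]1[CH:9]=[C:1](CC(F)(F)F)[N:7]=[N:2]1`, is a ring of five atoms, C4, N2, N7, C1 and C9, with no formal charge on any atom. C4, bonded to its hydrogen, the ester group, N2 and C9, is a stereocentre, drawn as one configuration.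

Barriers are heights above the separated molecules; the level is B3LYP-D3(BJ)/def2-SVP throughout, and the kind of energy is electronic; every structure stays as optimised in the gas phase; a solvent model changes the energy alone. From a conductor-like polarizable continuum model of acetonitrile to the SMD (solvation model based on density) continuum model of acetonitrile this step's barrier goes from 15.7 kcal/mol to 14.8 kcal/mol: a change of -0.9 kcal/mol. In the class as counted, 520 steps, eight of ten shifts lie from -1.3 kcal/mol to -0.2 kcal/mol, around a median of -0.8 kcal/mol; this step, itself counted, lies within that span. Turning to a further step of this class, the barrier in the conductor-like model of acetonitrile less 0.8 kcal/mol serves as the estimate of the one in the SMD model of acetonitrile, plus or minus 0.6 kcal/mol (so far does the span reach from its median); such a margin leaves each model's own error aside; the margin of this class is larger than half of its median shift (0.6 kcal/mol against 0.8 kcal/mol): in eight of ten counted steps the barrier shifts the same way, by -1.3 kcal/mol at one end and -0.2 kcal/mol at the other. Worked through for this step, 15.7 kcal/mol less 0.8 kcal/mol equals 14.9 kcal/mol; the calculation in the SMD model of acetonitrile gives 14.8 kcal/mol; the gap, 0.1 kcal/mol, lies inside the margin; the barrier in the conductor-like model of acetonitrile, left as it is, lies 0.9 kcal/mol from the value computed in the SMD model of acetonitrile.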